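`O=[C:3]1[O:5][C@@H:8]2[CH:4]=[CH:7][C@@:6]1(C(F)(F)F)[C:11](C(F)(F)F)=[CH:10]2>>O=[C:3]=[O:5].FC(F)(F)[c:6]1[cH:7][cH:4][cH:8][cH:10][c:11]1C(F)(F)F`

`O=[C:3]1[O:5][C@H:8]2[CH:4]=[CH:7][C@:6]1(C(F)(F)F)[C:11](c1ccco1)=[CH:10]2>>O=[C:3]=[O:5].FC(F)(F)[c:6]1[cH:7][cH:4][cH:8][cH:10][c:11]1-c1ccco1`

Read from left to right, both reactions drawn here are of one class: each is a retro-Diels-Alder loss of carbon dioxide from the bicyclic adduct of a 2-pyrone and an alkyne.

One group separates the two reactants: the atom C11 bears a trifluoromethyl group in the trifluoromethyl member and a 2-furyl group in the 2-furyl member. Each reactant is a bicycle with the bridgehead carbons C6 and C8, and three bridges span them: C3 and O5, a lactone link in which C3 carries a carbonyl oxygen; C7 and C4, joined by a double bond; and C11 and C10, also joined by a double bond. C8 carries a hydrogen, and C6 carries a trifluoromethyl group in both members. In both reactions two bonds break, C6-C3 and C8-O5, and the drawing marks no bond as forming. O5-C3 rises to a double bond, and C3 departs with its two oxygen atoms as carbon dioxide. The carbon ring through C6, C7, C4, C8, C10 and C11 remains and is drawn as a benzene ring in the product. The varied group stands next to a reacting atom: C11 is bonded to C6, which loses its bond to C3, and C11 itself is at neither end of a breaking bond. The benzene ring of the trifluoromethyl member carries trifluoromethyl groups on the neighbouring atoms C6 and C11; that of the 2-furyl member carries a trifluoromethyl group on C6 and the 2-furyl group on C11.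

Gaps of 1.0 kcal/mol or less are left uncalled; every barrier below is an electronic energy at B3LYP-D3(BJ)/def2-SVP; the two barriers have the same kind of zero: the reactant at its lowest located minimum; one set of geometries, from the gas phase, serves both media.

The trifluoromethyl member's barrier stands at 15.0 kcal/mol and the 2-furyl member's at 13.5 kcal/mol in the gas phase; the gap is 1.5 kcal/mol, and the lower barrier is the 2-furyl member's.

For the trifluoromethyl member the barrier in a conductor-like polarizable continuum model of toluene is 14.7 kcal/mol, for the 2-furyl member it is 12.9 kcal/mol: the 2-furyl member has the lower barrier, by 1.8 kcal/mol.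

From the gas phase to the conductor-like model of toluene the trifluoromethyl member's barrier moves by -0.3 kcal/mol and the 2-furyl member's by -0.6 kcal/mol; with its sign, as the 2-furyl member's barrier less the trifluoromethyl member's, the gap reads -1.5 kcal/mol and then -1.8 kcal/mol: a move of 0.3 kcal/mol.

For the 329 pairs counted in this class, which 247 reactions make up, 0.5 kcal/mol is the median size of a barrier's move and 0.2 kcal/mol that of a gap's; eight of ten gaps move by 0.4 kcal/mol or less; the order that is called in the gas phase, in 129 pairs, stands in the conductor-like model of toluene in 115, is turned round in none and is too close to call in 14; this pair is among those counted.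

With a further pair of the class in view, what the gap is in the gas phase serves as the estimate in the conductor-like model of toluene, and eight of ten stay within 0.4 kcal/mol of that; a barrier by itself moves by 0.5 kcal/mol in the median, at least twice as far as a gap (0.2 kcal/mol); what is counted is what the change of medium does to a pair's gap, not the error of the continuum model.

This pair's gap moves by 0.3 kcal/mol, within the allowance of 0.4 kcal/mol; the order of the two holds, with the 2-furyl member the lower in the gas phase as in the conductor-like model of toluene.

How often such an estimate holds was counted on some computed cases of the class; for further cases it may hold less often.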